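`C[C:3](c1ccc(OCc2cccc(F)c2)cc1F)=[O:5].[FeH2:8]<-1<-2(<-[C-]#[O+])<-[P](CC[NH:7]1CC[P:6]2(C)C)(C)C`

Begin at the iron, Fe8, and read what is bonded to it in this step: `C[C:3](c1ccc(OCc2cccc(F)c2)cc1F)=[O:5].[FeH2:8]<-1<-2(<-[C-]#[O+])<-[P](CC[NH:7]1CC[P:6]2(C)C)(C)C>>C[C@H:3](c1ccc(OCc2cccc(F)c2)cc1F)[O-:5].[FeH+:8]<-1<-2(<-[C-]#[O+])<-[P:6](C)(C)CC[NH:7]2CC[P]1(C)C`. In the starting complex Fe8 carries carbon monoxide and an amine pincer with two dimethylphosphino arms. Look closer at that pincer: chains of carbon atoms link N7 to each phosphorus, one of which is P6, and N7 and both phosphorus atoms are bonded to Fe8. H8a and H8b are bonded to Fe8 as well, and H7 sits on N7. Beside the complex you see a ketone, with C3 carrying O5, a methyl group and a fluorinated aryl ring, and that ring bears a benzyl ether. The two molecules lie together as one complex at the start. The neural network potential OrbMol v2 provided both geometries and energies.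

Which atoms move? As drawn, C3-H8a forms while Fe8-H8a breaks. How far does this go? What happens here is the shift of a hydride from a pincer complex of iron to a carbonyl group, as far as the ion pair.

Now the drawing leaves you some questions. Which spin state do you take? The complex was taken as a singlet throughout. Where does the step sit in the larger scheme? This is one step of the cycle, from a complex taken as formed.

What about the shape at the outset? Bond lengths at the start and the end are left out, as too few were checked. And what does the top look like? C3-H8a comes to 1.64 Å at the top, and Fe8-H8a is 1.65 Å at the top. O5···H7 reads 1.75 Å at the top, while N7-H7 is 1.03 Å at the top. O5-C3 measures 1.25 Å at the top. Fe8-H8b is 1.54 Å at the top, and Fe8-P6 comes to 2.19 Å at the top. At the top Fe8-N7 measures 2.06 Å.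

What do you find at the finish? The step ends at an ion pair, in which O5 is held by H7 on N7. At the end H8a still bridges to Fe8, although the drawing gives no bond.

Last, the energies. OrbMol v2 was fitted to ωB97M-V/def2-TZVPD, and a small network trained at that level on like steps corrected the electronic energies. Electronic energies hold no zero-point energy, while a hydrogen moves in this step. Gas-phase electronic energy is meant, counted from the starting minimum. The hydride crosses a 6.8 kcal/mol barrier. A single arrangement and conformer of the partners was followed, and a lower one may exist. Counted from the start, the final form is 1.0 kcal/mol higher, and the ion pair faces a barrier that comes to 5.8 kcal/mol for the way back.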